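`C[Se@@:4](=[O:7])[CH2:1][CH2:5]c1ccc(C#N)cc1>>C[Se:4][OH:7].N#Cc1ccc([CH:5]=[CH2:1])cc1`

`C[Se@@:4](=[O:7])[CH2:1][CH2:5]c1ccoc1>>C[Se:4][OH:7].c1cc([CH:5]=[CH2:1])co1`

One class holds both reactions shown: taken from left to right as drawn, either one is a selenoxide syn elimination.

The single change between the two structures is the group on C5: a 4-cyanophenyl ring in the 4-cyanophenyl member, a 3-furyl ring in the 3-furyl member. The left-hand side of each reaction holds one molecule, a selenoxide. Its Se4 carries a methyl group, O7 and C1. C1 is a methylene carbon bonded to C5, and C5 carries H5 and the varied group. The right-hand side holds two molecules: a small selenium compound made up of the methyl group, Se4, O7 and H5, and an alkene made up of C1, C5 and the varied group. The same bonds change in both reactions. H5-O7 forms, a bond the left-hand side does not have. H5-C5 breaks, and C1-Se4 breaks. C5-C1 rises to a double bond, and Se4-O7 drops to a single bond. On both sides of each reaction, the varied group stands directly on C5, an atom whose bonds change, and a ring carbon makes the link. In the 4-cyanophenyl member, the six-membered ring carries its cyano group at the position opposite that carbon. In the 3-furyl member, the five-membered ring has its oxygen atom two ring bonds from that carbon.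

Right-hand side less left-hand side, taken between the separate, relaxed molecules of the two sides: that is either member's reaction energy; two reaction energies within 1.0 kcal/mol of each other are too close to call; otherwise the more negative one is named as the lower; in the solvent model no structure is relaxed again: reactants and products stand as optimised in the gas phase; the reaction energies compared are electronic ones, from the single level B3LYP-D3(BJ)/def2-SVP.

In the gas phase the 4-cyanophenyl member shows a reaction energy of 2.6 kcal/mol, the 3-furyl member one of 0.8 kcal/mol; the difference comes to 1.8 kcal/mol, and the lower value belongs to the 3-furyl member.

The reaction energies in a conductor-like polarizable continuum model of acetonitrile are 3.3 kcal/mol (the 4-cyanophenyl member) and 1.9 kcal/mol (the 3-furyl member); the two differ by 1.4 kcal/mol, with the 3-furyl member the lower.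

The difference, the 3-furyl member's reaction energy less the 4-cyanophenyl member's, is itself a reaction energy: that of a formal exchange, the 3-furyl member's reaction run forwards and the 4-cyanophenyl member's run backwards.

Putting the conductor-like model of acetonitrile in place of the gas phase shifts the 4-cyanophenyl member's reaction energy by +0.7 kcal/mol and the 3-furyl member's by +1.1 kcal/mol; the difference between the two changes by 0.4 kcal/mol, from -1.8 kcal/mol to -1.4 kcal/mol.

For 67 counted pairs from 71 reactions of the class, one reaction energy shifts by 1.1 kcal/mol and a pair's difference by 1.1 kcal/mol (median sizes); in eight pairs out of ten the difference changes by 1.7 kcal/mol at most; ranking is possible in the gas phase for 49 pairs: in the conductor-like model of acetonitrile the ranking comes out the same in 40, opposite in none, too close to call in 9; the pairs counted for the class include this pair.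

For a pair of the class that was not counted, no correction is applied: the difference in the gas phase is taken over in the conductor-like model of acetonitrile, and eight times out of ten that misses by 1.7 kcal/mol or less; the lower member stays the lower in 40 of 49 pairs that can be ranked; single reaction energies are shifted no more than differences in this class: 1.1 kcal/mol against 1.1 kcal/mol in the median; what is measured is the change of medium, not the error of the continuum model.

The rule, applied to this pair, misses by 0.4 kcal/mol, within the 1.7 kcal/mol allowed; in the gas phase as in the conductor-like model of acetonitrile, the lower reaction energy belongs to the 3-furyl member.

How often such an estimate holds was counted on some computed cases of the class; for further cases it may hold less often.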